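The job in `CCC/[C:3](C)=[S+:1]/[O-:6].c1cncc([C:2]#[CH:7])c1>>CCC[C@:3]1(C)[S:1][O:6][CH:7]=[C:2]1c1cccnc1` is to make two bonds, C3-C2 and O6-C7, and nothing has to break outright. C3-S1 drops to a single bond, and C2-C7 goes from a triple bond to a double bond.

Take the sulfur partner, `CCC/[C:3](C)=[S+:1]/[O-:6]`, on its own. C3 carries a methyl group, a propyl chain and a double bond to S1, and S1 carries O6. As drawn, S1 bears the formal plus charge and O6 the formal minus charge. This partner therefore offers a chain of three atoms, C3, S1 and O6, with a carbon at one end and an oxygen at the other.

The other partner, `[CH:7]#[C:2]c1cccnc1`, is a terminal alkyne on a pyridine ring. C2 is joined to that ring, with one ring carbon between the attachment point and the nitrogen. C7 is the end carbon and carries the hydrogen. The new bonds pair the two ends of the chain with the two alkyne carbons: C3 goes to C2, the carbon bearing the pyridine ring, and O6 goes to C7, the carbon bearing the hydrogen.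

That gives `CCC[C@:3]1(C)[S:1][O:6][CH:7]=[C:2]1c1cccnc1`, a five-membered ring that runs C3, S1, O6, C7, C2 and back to C3. S1 and O6 stay joined and are neighbours in the ring, and the formal charges are gone. C7 and C2 now share the ring double bond, with C7 keeping its hydrogen and C2 keeping the pyridine ring, which is untouched throughout. C3 ends up with four different groups, namely methyl, propyl, S1 and C2, so it is a stereocentre. At the saddle point the reacting atoms form a ring of five atoms.

No structure was relaxed in a solvent: each number there rests on single points at the gas-phase geometries and is set against the gas phase; energies are electronic, at B3LYP-D3(BJ)/def2-SVP, the barrier counted from the complex of the two partners; 0.5 kcal/mol or less counts as about the same. The calculation gives this step a barrier of 21.1 kcal/mol in the gas phase. With the conductor-like model, acetonitrile raises the barrier by 2.0 kcal/mol; toluene raises it by 1.0 kcal/mol. With SMD, acetonitrile raises the barrier by 1.4 kcal/mol; toluene raises it by 0.5 kcal/mol: the second counts as about the same as in the gas phase. The two continuum models part most for acetonitrile: SMD gives a barrier 0.6 kcal/mol lower than the conductor-like model. The charges are IAO charges. The labelled atoms are C3, S1 and O6 of the sulfur partner and C2 and C7 of the alkyne; C3-C2 and O6-C7 form, C3-S1 drops to a single bond and C2-C7 goes from a triple bond to a double bond. Signs aside, the labelled atoms bear 0.47 e less charge at the transition state than at the reactant end of the path. Take 100 steps computed alike whose labelled atoms bear over 0.10 e less charge, signs aside, at the transition state: acetonitrile in the conductor-like model lowers the barrier in 31 of them, leaves it about the same in 35 and raises it in 34; this step is among the 34 with the higher barrier; in SMD acetonitrile raises this step's barrier. The def2-SVP basis is too small for the bonds of oxidised sulfur. This step's gas-phase barrier is better taken from ωB97M-V/def2-TZVP, which on the same geometries gives 29.8 kcal/mol.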